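`Clc1ccc([N:6]=[N+:4]=[N-:7])cc1.C[C:1](C)=[CH2:2]>>C[C:1]1(C)[N:6](c2ccc(Cl)cc2)[N:4]=[N:7][CH2:2]1`

`C[N:6]=[N+:4]=[N-:7].C[C:1](C)=[CH2:2]>>C[N:6]1[N:4]=[N:7][CH2:2][C:1]1(C)C`

The two reactions shown share their class: either one, taken from left to right as drawn, is a 1,3-dipolar cycloaddition of an azide to an alkene.

The single change between the two structures is the group on N6: the 4-chlorophenyl member carries a 4-chlorophenyl ring there, the methyl member a methyl group. On the left-hand side of each reaction stand two separate molecules. One is the azide, a chain of N6, N4 and N7, drawn with a positive formal charge on N4 and a negative formal charge on N7. The other is the alkene, whose C1 bears two methyl groups and whose C2 is a methylene end. On the right-hand side stands one uncharged molecule, a five-membered ring of N6, N4, N7, C2 and C1. The ring has two bonds that the left-hand side lacks: N6-C1 and N7-C2 form. No bond breaks as drawn; C1-C2 drops to a single bond, and N6-N4 drops to a single bond. On the left-hand side the changed group is bonded to N6 of the azide, and on the right-hand side to N6 of the ring, so on each side it sits on an atom whose bonds change. In the 4-chlorophenyl member the chlorine stands on the ring carbon opposite the one attached to N6.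

One definition serves both members: right-hand side less left-hand side, taken between the separate, relaxed molecules of the two sides; lower means further towards the negative; at 1.0 kcal/mol or less apart, two reaction energies are too close to call; the four numbers rest on the structures optimised at B3LYP-D3(BJ)/def2-SVP; what is compared throughout is the electronic reaction energy in the gas phase.

At B3LYP-D3(BJ)/def2-SVP the reaction energy of the 4-chlorophenyl member is -25.5 kcal/mol and that of the methyl member -27.8 kcal/mol; the two differ by 2.3 kcal/mol, with the methyl member the lower.

The reaction energies at ωB97M-V/def2-TZVP are -28.3 kcal/mol (the 4-chlorophenyl member) and -31.1 kcal/mol (the methyl member); the methyl member's reaction energy is the lower of the two, by 2.8 kcal/mol.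

Run the methyl member's reaction forwards and the 4-chlorophenyl member's backwards, on paper: the energy of that exchange is the methyl member's reaction energy less the 4-chlorophenyl member's.

The 4-chlorophenyl member's reaction energy shifts by -2.8 kcal/mol between B3LYP-D3(BJ)/def2-SVP and ωB97M-V/def2-TZVP; the methyl member's shifts by -3.3 kcal/mol: the difference goes from -2.3 kcal/mol to -2.8 kcal/mol, a change of 0.5 kcal/mol.

In this class, where 490 pairs of 505 reactions are counted, this change of level shifts a reaction energy by 2.9 kcal/mol and the difference within a pair by 0.4 kcal/mol, median sizes; in eight pairs out of ten the difference changes by at most 0.9 kcal/mol; of 350 pairs with a lower member at B3LYP-D3(BJ)/def2-SVP, that member is still the lower at ωB97M-V/def2-TZVP in 297, the other one in 3, and the call is too close in 50; this pair is part of that count.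

In the case of one more pair from this class, take the difference as it stands at B3LYP-D3(BJ)/def2-SVP and use that value at ωB97M-V/def2-TZVP: eight pairs out of ten stay within 0.9 kcal/mol; the lower member stays the lower in 297 of 350 pairs that can be ranked; for a single reaction energy the median shift is 2.9 kcal/mol, two times the difference's 0.4 kcal/mol or more; what is measured is the change of level, not the error of either level.

This pair's own difference changes by 0.5 kcal/mol between the two settings, within the rule's 0.9 kcal/mol; at B3LYP-D3(BJ)/def2-SVP as at ωB97M-V/def2-TZVP, the lower reaction energy belongs to the methyl member.

How often such an estimate holds was counted on some computed cases of the class; for further cases it may hold less often.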